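`[CH:7]#[N+:1][NH-:3].Brc1ccc([C:5]#[CH:6])cc1>>Brc1ccc(-[c:5]2[cH:7][n:1][nH:3][cH:6]2)cc1`

`[CH:7]#[N+:1][NH-:3].c1coc([C:5]#[CH:6])n1>>c1coc(-[c:5]2[cH:7][n:1][nH:3][cH:6]2)n1`

Each of the two reactions drawn here, read from left to right, is a 1,3-dipolar cycloaddition of a nitrile imine to an alkyne.

One change between the two drawings, and it sits on C5: the 4-bromophenyl member has a benzene ring there, with bromine para to the alkyne, and the oxazol-2-yl member has a five-membered ring holding one oxygen and one nitrogen, attached through the carbon between those two heteroatoms. The rest is common to both. The nitrile imine is one and the same molecule: C7 carries a hydrogen and is triple-bonded to N1, N1 bears the formal positive charge, and N3 bears the formal negative charge and a hydrogen. The alkyne is terminal, with the group on C5 and a hydrogen on C6. Two bonds form, C7-C5 and N3-C6, and no bond is drawn as breaking. C7-N1 and C5-C6 each start as triple bonds and end as bonds of the new ring. C5 gains a bond, so the changed group stands directly on a reacting atom. The products are pyrazoles, with the five ring atoms running C5, C7, N1, N3, C6 and back to C5. N3 keeps its hydrogen, and N1 carries none.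

The energies in both media rest on the geometries optimised in the gas phase; the barriers are given in electronic energy, all of them at B3LYP-D3(BJ)/def2-SVP; a gap is called only where it is larger than 1.0 kcal/mol; the two barriers have the same kind of zero: the separated molecules.

In the gas phase one finds a barrier of 7.0 kcal/mol for the 4-bromophenyl member and of 2.4 kcal/mol for the oxazol-2-yl member, a gap of 4.6 kcal/mol with the oxazol-2-yl member as the lower.

In a conductor-like polarizable continuum model of acetonitrile the barrier is 9.3 kcal/mol for the 4-bromophenyl member and 5.6 kcal/mol for the oxazol-2-yl member: the two lie 3.7 kcal/mol apart, and the oxazol-2-yl member has the lower barrier.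

Set against the gas phase, the conductor-like model of acetonitrile moves the 4-bromophenyl member's barrier by +2.3 kcal/mol and the oxazol-2-yl member's by +3.2 kcal/mol; the gap, the oxazol-2-yl member's barrier less the 4-bromophenyl member's, goes from -4.6 kcal/mol to -3.7 kcal/mol: a move of 0.9 kcal/mol.

Over 83 counted pairs, made of 97 reactions of this class, the sizes of the moves have these medians: 2.0 kcal/mol for a barrier, 0.3 kcal/mol for a gap; for eight of ten gaps the move is 0.8 kcal/mol or less; taken over the 36 pairs whose gap is called in the gas phase: the same order in the conductor-like model of acetonitrile in 30, the other order in none, too close to call in 6; this pair is among those counted.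

When a further pair of the class is taken up, carry the gap over from the gas phase to the conductor-like model of acetonitrile unchanged and allow 0.8 kcal/mol, which covers eight cases of ten; the barriers themselves move at least twice as far: 2.0 kcal/mol in the median against 0.3 kcal/mol; the 0.8 kcal/mol comes from the spread of the gaps' moves and says nothing of the error of the continuum model.

This pair's own move of the gap, 0.9 kcal/mol, lies beyond the 0.8 kcal/mol that covers eight cases of ten; and the order stands: the lower barrier is the oxazol-2-yl member's in the gas phase and in the conductor-like model of acetonitrile.

How often such an estimate holds was counted on some computed cases of the class; for further cases it may hold less often.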